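Look first at what sits on the atoms that will react: `C=C[C:3]#[N+:8][O-:7].CC(C)(C)[C:2]#[CH:5]>>C=C[c:3]1[n:8][o:7][c:2](C(C)(C)C)[cH:5]1`. On the left-hand molecule, C3 carries a vinyl group and is joined to N8, which bears O7; N8 has a formal positive charge and O7 a formal negative one. On the alkyne, C2 carries a tert-butyl group, while C5 carries only its hydrogen. Which bonds must form? C3-C5 forms and O7-C2 forms, and the product has a ring of five atoms: C3, N8, O7, C2 and C5.

As drawn, from left to right, this step is a 1,3-dipolar cycloaddition of a nitrile oxide to an alkyne.

What should the climb cost? The forecaster reasoned that bending the linear alkyne and the linear dipole would cost energy. It expected the tert-butyl group to add a penalty at the oxygen end. The forecaster thought that the vinyl group would stabilise the reactant slightly. It expected part of that conjugation to be lost at the transition state. And the whole step? The forecaster reasoned that two pi bonds would be traded for two sigma bonds. It expected the gain of the isoxazole ring to make the step strongly exothermic.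

Let us fix our terms: the level is ωB97M-V/def2-TZVP//B3LYP-D3(BJ)/def2-SVP in the gas phase, the energies are given in electronic energy and a barrier is counted from the separated molecules, unless something else is named. Take the bare climb now: the calculation arrives at a 14.0 kcal/mol barrier above the separated molecules, in electronic energy at ωB97M-V/def2-TZVP//B3LYP-D3(BJ)/def2-SVP in the gas phase. The blind forecast of 14.0 kcal/mol for the barrier in electronic energy above the separated molecules at ωB97M-V/def2-TZVP//B3LYP-D3(BJ)/def2-SVP in the gas phase is exactly the calculated value and counts as a hit.

But which number do you quote for this one saddle point? Bring in zero-point energy and you have a 14.5 kcal/mol barrier above the separated molecules, in electronic energy with zero-point energy at ωB97M-V/def2-TZVP//B3LYP-D3(BJ)/def2-SVP in the gas phase. Enthalpy comes next, with a 14.2 kcal/mol barrier above the separated molecules, in enthalpy at ωB97M-V/def2-TZVP//B3LYP-D3(BJ)/def2-SVP in the gas phase. Go on to free energy and you meet a 26.0 kcal/mol barrier above the separated molecules, in free energy (harmonic, 1 atm) at ωB97M-V/def2-TZVP//B3LYP-D3(BJ)/def2-SVP in the gas phase. Treat the low modes after Grimme and you read a 26.7 kcal/mol barrier above the separated molecules, in free energy (low modes after Grimme, 1 atm) at ωB97M-V/def2-TZVP//B3LYP-D3(BJ)/def2-SVP in the gas phase.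

What is a standard state for dissolved molecules? It is the reference concentration of a free energy, taken as unit molarity, in place of a reference pressure. With that change you arrive at a 24.8 kcal/mol barrier above the separated molecules, in free energy (low modes after Grimme, 1 M) at ωB97M-V/def2-TZVP//B3LYP-D3(BJ)/def2-SVP in the gas phase. The harmonic treatment on the same footing gives a 24.1 kcal/mol barrier above the separated molecules, in free energy (harmonic, 1 M) at ωB97M-V/def2-TZVP//B3LYP-D3(BJ)/def2-SVP in the gas phase.

Now, where does the count begin? The two partners can also meet first, and you may start from the complex they form. From there the calculation shows an 18.5 kcal/mol barrier above the complex of the two partners, in electronic energy at ωB97M-V/def2-TZVP//B3LYP-D3(BJ)/def2-SVP in the gas phase. The same complex carries a 19.9 kcal/mol barrier above the complex of the two partners, in free energy (low modes after Grimme, 1 M) at ωB97M-V/def2-TZVP//B3LYP-D3(BJ)/def2-SVP in the gas phase.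

Where does the step lead? The two sides show a reaction energy of -86.5 kcal/mol between the separate, relaxed molecules of the two sides, in electronic energy at ωB97M-V/def2-TZVP//B3LYP-D3(BJ)/def2-SVP in the gas phase. The blind forecast of -70.0 kcal/mol for the reaction energy in electronic energy between the separate, relaxed molecules of the two sides at ωB97M-V/def2-TZVP//B3LYP-D3(BJ)/def2-SVP in the gas phase lies 16.5 kcal/mol over the calculated value. The path has a reaction energy of -82.0 kcal/mol between the minima at the two ends of the path, in electronic energy at ωB97M-V/def2-TZVP//B3LYP-D3(BJ)/def2-SVP in the gas phase. Its ends also carry a reaction energy of -76.6 kcal/mol between the minima at the two ends of the path, in electronic energy at B3LYP-D3(BJ)/def2-SVP in the gas phase.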